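Read the groups on the reacting atoms straight from the drawing: `COC(=O)[N-:1]/[N+:8](C)=[N:3]/C.COC(=O)[CH:4]=[CH2:7]>>COC(=O)[N:1]1[N:8](C)[N:3](C)[CH2:7][C@@H:4]1C(=O)OC`. As drawn, from left to right, this step is a 1,3-dipolar cycloaddition of an azimine to an alkene.

The azimine is a chain of three nitrogens, with N8 in the middle and N1 and N3 at the ends. N1 carries the methoxycarbonyl group and the formal negative charge. N8 carries a methyl group and the formal positive charge. N3 carries the other methyl group and is double-bonded to N8. The alkene is methyl acrylate: C4 carries a methoxycarbonyl group and one hydrogen, and C7 is a plain methylene end, double-bonded to C4. The two ends of the chain differ, the two alkene carbons differ, and the drawing pairs them in one of the two possible ways.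

The right side holds one molecule, a saturated ring of five atoms, three of them nitrogen and two of them carbon, with no formal charges. Two bonds form. N3-C7 joins the methyl-bearing end of the chain to the methylene end of the alkene. N1-C4 joins the two atoms that carry a methoxycarbonyl group, which places the two ester groups on neighbouring ring atoms. N8 takes on no new partner. No bond breaks outright: N3-N8 drops to a single bond, and C7-C4 drops to a single bond. The product is drawn with C4 as a stereocentre of defined configuration.

Both reaction energies are differences between the separate, relaxed molecules of the two sides, product side less reactant side; everything here is at B3LYP-D3(BJ)/def2-SVP in the gas phase, the geometries and harmonic frequencies too; the class is one in which two molecules become one; each species counts as an ideal gas at 1 atm, 298.15 K. This step's reaction energy: -46.7 kcal/mol in electronic energy, -29.4 kcal/mol in free energy; the correction is +17.3 kcal/mol. +13.8 kcal/mol is the entropy term by itself: two freely moving molecules have become one, which trades translation and rotation for vibration; the remaining +3.5 kcal/mol of the correction comes from zero-point energy and thermal enthalpy. Across all classes, over 22,021 computed steps in which two molecules become one (none larger than 28 non-hydrogen atoms), the median of the corrections is +18.1 kcal/mol and four in five fall between +16.1 kcal/mol and +19.7 kcal/mol; for a similar step of a class not counted here: add 18.1 kcal/mol to its electronic reaction energy; margin 2.0 kcal/mol. The margin is too narrow for some kinds of joining, though, whose correction is only about 15 kcal/mol. +19.0 kcal/mol is the median correction of 232 counted steps of this one class; four in five of them lie from +17.4 kcal/mol to +19.8 kcal/mol; this step's own correction lies under that range. The class's rule gives a further step's reaction energy in free energy as its electronic reaction energy plus 19.0 kcal/mol, give or take 1.6 kcal/mol, that range's farthest reach from its median; such a margin covers the correction alone and says nothing of how accurate either reaction energy is. Worked on this step, the rule by the count of molecules gives -28.6 kcal/mol; computed: -29.4 kcal/mol; 0.8 kcal/mol apart, inside the count's margin of 2.0 kcal/mol. By the class's median, -46.7 kcal/mol plus 19.0 kcal/mol, the estimate for this step is -27.7 kcal/mol: a gap of 1.7 kcal/mol to the computed -29.4 kcal/mol, outside the class's margin of 1.6 kcal/mol; on this step the rule by the count of molecules is the closer of the two.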